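A ring of four reacting atoms at the saddle point holds all the bonds that change in the step `C#CC[NH:9][CH:4]=O>>[H][H].C#CC[N:9]=[C:4]=O`. Sorted by what happens to the bonds, this step stands with steps that start from one molecule, from two public data sets, recomputed at one level, in which likewise a hydrogen-hydrogen bond forms, a carbon-hydrogen bond breaks, a hydrogen-nitrogen bond breaks and a carbon-nitrogen single bond becomes a double bond. The class takes in which changing bonds share an atom and leaves out all else in a structure; in size the members go up to 8 non-hydrogen atoms.

The reactant, `C#CC[NH:9][CH:4]=O`, is a formamide carrying a propargyl group on nitrogen. Its carbonyl carbon C4 bears the formyl hydrogen H4 and a double-bonded oxygen, and a single bond joins C4 to N9. N9 bears the hydrogen H9 and the methylene carbon of the propargyl group, whose other end is a terminal alkyne. H4 and H9 stand on directly bonded atoms, one on carbon and one on nitrogen. At the saddle point the ring runs through H4, C4, N9 and H9 in that order; three of its sides are bonds of the reactant, and the fourth, between H4 and H9, is absent from the reactant. In the step, the C4-H4 bond breaks and the N9-H9 bond breaks. The new bond H4-H9 forms, and dihydrogen, `[H][H]`, appears as a separate molecule. C4-N9 rises to a double bond in the other product, propargyl isocyanate, `C#CC[N:9]=[C:4]=O`, where C4 bears the oxygen and N9 and no hydrogen, and N9 bears C4 and the methylene carbon and no hydrogen. All three species are neutral as drawn.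

The two barriers are taken from the minimum at the reactant end of the path; one level serves throughout, B3LYP-D3(BJ)/def2-SVP, for geometries and harmonic frequencies too; free energies are for an ideal gas at 1 atm, 298.15 K; in this class one molecule passes through the saddle point. Three terms lead from the electronic barrier to the free energy of activation: zero-point energy, thermal enthalpy, and minus the temperature times the entropy, each as a change. For this step the calculation gives 82.8 kcal/mol in electronic energy and 75.6 kcal/mol in free energy: its correction is -7.2 kcal/mol. The entropy term alone comes to -0.5 kcal/mol: a single molecule keeps its translation and nearly all its rotation on the way to the saddle point. Counted over 50 of the class's steps, the correction has a median of -7.0 kcal/mol; the middle four fifths reach from -8.6 kcal/mol to -6.2 kcal/mol; the step told here lies inside that range. An estimate for a further step of the class: its electronic barrier with 7.0 kcal/mol taken off, give or take 1.6 kcal/mol; at least four counted steps in five bear that out. Here: 82.8 kcal/mol less 7.0 kcal/mol leaves 75.8 kcal/mol, against 75.6 kcal/mol computed: 0.2 kcal/mol apart, inside the margin.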